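Notes to self on a four-centre exchange between `[H]/N=[CH:5]/C` and `C=[C:1](C)[O:3]C`. Reading the drawings: C5 is the imine carbon. It carries a methyl group, the hydrogen H5 and the double bond to nitrogen. C1 is the inner carbon of an alkene. It carries a methyl group, the methoxy oxygen O3 and the double bond to a terminal methylene. The products are `[H]/N=[C:5](/C)[O:3]C` and `C=[CH:1]C`, so the methoxy group and H5 swap carbons. C1-H5 forms and O3-C5 forms. C5-H5 breaks and C1-O3 breaks. The reacting atoms C1, O3, C5 and H5 make a ring of four atoms at the transition state.

What would one say from the drawings alone? The forecaster reasoned that nothing in either partner helps this exchange, with no metal, acid or radical centre at hand. It reasoned that four electrons in a ring of four atoms make an unfavourable arrangement, so the barrier should be very large. The forecaster thought that some relief could come from the oxygen lone pair reaching for C5 while bridging both carbons. The forecaster judged that this relief would change the barrier only slightly. For the geometry, the forecaster expected the bond from C1 to the leaving oxygen to be strongly stretched. It reasoned that H5 would shift as a hydride only once C1 had become short of electrons, so H5 should still be partly kept by C5. The forecaster concluded that C1-H5 would be long at the saddle point and that the cleavage of C1-O3 would be further along than the formation of C1-H5.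

The RGD1 data set reports no path followed from this saddle point at a DFT level; it assigned the saddle point to this reaction with a trained classifier. The saddle point and the energies are the set's: electronic energies at B3LYP-D3/TZVP in the gas phase, each side as the set optimised it, each molecule on its own. Ours, at B3LYP-D3(BJ)/def2-SVP on the set's geometries, are the bond orders (Wiberg, IAO basis) and the IAO charges.

Geometry of the four-membered ring comes next. The optimised saddle point has C1-H5 at 1.25 Å and O3-C5 at 1.99 Å and C5-H5 at 1.39 Å and C1-O3 at 1.88 Å at the transition state. For the hydrogen contact to C1, the forecast of 1.50 Å for C1-H5 is 0.25 Å longer than the calculated value. The forecast of 1.95 Å for C1-O3 is 0.07 Å longer than the calculated value and counts as a hit.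

How far has each bond come? In bond-order terms, C1-O3 has made 58% of its change in bond order, and C1-H5 has made 58% of its change in bond order. The other breaking bond: C5-H5 has made 61% of its change in bond order. The odd one out is the new bond to oxygen: O3-C5 has made 32% of its change in bond order. Setting the two bonds at C1 side by side, the blind forecast that C1-O3 would be further along than C1-H5 at the transition state does not hold: at the transition state, C1-O3 and C1-H5 are about equally far along. As for the whole ring, on average the four forming and breaking bonds stand at 53% of their change in bond order at the transition state, and the saddle point is central.

Now the energies. The calculation gives a 79.0 kcal/mol barrier above the separate reactants. On that height, the blind forecast of 90.0 kcal/mol for the barrier lies 11.0 kcal/mol over the calculated value. Comparing the two sides yields a reaction energy of -12.5 kcal/mol. The way back has a reverse barrier of 91.5 kcal/mol above the separate products. A second calculation, at the more reliable ωB97M-V/def2-TZVP//B3LYP-D3(BJ)/def2-SVP and with each molecule at its lowest located minimum, gives this step a forward barrier of 92.9 kcal/mol.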